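Start at the reactant end, with `C/[C:5](=[CH:2]/N)[CH:9](O)[CH:3]=O` as drawn. C9 carries the hydroxyl group and is bonded both to the aldehyde carbon C3 and to C5, the alkene carbon that bears the methyl group. C5 is doubly bonded to C2, and C2 holds the amino group. The product is `C/[C:5]([CH:2](N)[CH:3]=O)=[CH:9]\O`. There the aldehyde carbon sits on C2, next to the amino group, and the double bond lies between C5 and C9, so the hydroxyl group ends up on an alkene carbon.

Reading one drawing against the other, the formyl group moves across a three-carbon unit. C9-C3 breaks. C3-C2 forms. C5-C2 drops to a single bond and C9-C5 rises to a double bond. The reacting atoms C3, C9, C5 and C2 form a ring of four atoms at the transition state.

That leaves several things open. How high is the barrier for carrying a formyl group from one end of the unit to the other? Where along the path does the top lie? Do the bond changes come in one go, or is there a pause on the way? And at the top, which of the two bonds to C3 has come further?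

Two conventions are needed for what comes next. For the energies, unless something else is named, an energy here is an electronic energy at B3LYP-D3(BJ)/def2-SVP in the gas phase, and a barrier is counted from the minimum at the reactant end of the path. For the bonds, by bond order is meant the Wiberg bond order in the IAO basis, by charge the IAO charge.

The thing to watch on the way up is C3 and its two carbon neighbours, the one it is leaving and the one it is heading for. In the calculation, at 24% of the stretch of the path in which the bonds change the electronic energy at B3LYP-D3(BJ)/def2-SVP in the gas phase is 36.3 kcal/mol above the minimum at the reactant end of the path, with C3-C2 at 2.36 Å (bond order 0.12), C9-C3 at 1.76 Å (0.78).

Next comes the question of the top itself. On its location, the transition state comes at 55% of the stretch of the path in which the bonds change. Judged by how far the bond changes have come, the transition state is central. As for the two bonds to C3 at that place, C9-C3 is further along than C3-C2 at the transition state. On the matter of a pause, along the path the bonds change in one stage.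

Beyond the top, the same two distances from C3 are again what to look at, now on the product side. The computed path shows that at 77% of the stretch of the path in which the bonds change the electronic energy at B3LYP-D3(BJ)/def2-SVP in the gas phase is 43.5 kcal/mol above the minimum at the reactant end of the path, with C3-C2 at 1.81 Å (bond order 0.73), C9-C3 at 2.27 Å (0.16).

What remains is the height of the climb. The path's own top corresponds to a 62.6 kcal/mol barrier in electronic energy above the minimum at the reactant end of the path at B3LYP-D3(BJ)/def2-SVP in the gas phase. A second treatment of the same geometries yields a 64.8 kcal/mol barrier in electronic energy above the minimum at the reactant end of the path at ωB97M-V/def2-TZVP//B3LYP-D3(BJ)/def2-SVP in the gas phase.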